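The methyl member is `C[CH:8]=[N+:6]=[N-:3].FC(F)(F)[C:1]#[C:9]C(F)(F)F>>C[C@@H:8]1[N:6]=[N:3][C:9](C(F)(F)F)=[C:1]1C(F)(F)F`, and the acetyl member is `CC(=O)[CH:8]=[N+:6]=[N-:3].FC(F)(F)[C:1]#[C:9]C(F)(F)F>>CC(=O)[C@H:8]1[N:6]=[N:3][C:9](C(F)(F)F)=[C:1]1C(F)(F)F`.

The two reactions shown share their class: either one, taken from left to right as drawn, is a 1,3-dipolar cycloaddition of a diazo compound to an alkyne.

The alkyne is the same in both reactions, and it stands on the left-hand side of each: C1 and C9 are joined by a triple bond, and each of them carries a trifluoromethyl group. Beside it stands the diazo compound, a chain of C8, N6 and N3 in which C8 bears one hydrogen, N6 carries a formal positive charge and the terminal N3 a formal negative charge. The right-hand side of each reaction is a single molecule, a ring of five atoms running C8, N6, N3, C9, C1 and back to C8. Two bonds form, and they are the same in both reactions: C8-C1 and N3-C9. Neither reaction breaks a connection between two atoms outright. C8-N6, double on the left-hand side, drops to a single bond, and C1-C9, triple on the left-hand side, is a double bond on the right-hand side. The formal charges on N6 and N3 are gone from the product. The one group that is changed stands on C8, on both sides of the arrow, and C8 is itself an atom whose bonds change: the methyl member has a methyl group there, the acetyl member an acetyl group. In the acetyl member the carbonyl carbon is the atom joined to C8, and the carbonyl oxygen and the group's methyl carbon lie one bond beyond it.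

Both reaction energies are defined alike: the difference between the separate, relaxed molecules of the two sides, with the left-hand side subtracted; structures are not part of the comparison: reactants and products are those optimised at B3LYP-D3(BJ)/def2-SVP for both levels; the four reaction energies are electronic energies, computed for the gas phase; reaction energies are ranked with their signs, the more negative being the lower, and not ranked at 1.0 kcal/mol or less apart. The methyl member's reaction energy at B3LYP-D3(BJ)/def2-SVP amounts to -63.2 kcal/mol, the acetyl member's to -51.4 kcal/mol; the two differ by 11.8 kcal/mol, with the methyl member the lower. At B3LYP-D3(BJ)/def2-TZVP, -56.7 kcal/mol is computed as the reaction energy of the methyl member, -43.5 kcal/mol as that of the acetyl member; the difference comes to 13.2 kcal/mol, and the lower value belongs to the methyl member. The acetyl member's reaction energy less the methyl member's equals the energy of an exchange on paper, in which the acetyl member's reaction runs forwards and the methyl member's backwards. On going from B3LYP-D3(BJ)/def2-SVP to B3LYP-D3(BJ)/def2-TZVP the reaction energy of the methyl member shifts by +6.5 kcal/mol, the one of the acetyl member by +7.9 kcal/mol; with its sign, the difference is +11.8 kcal/mol before and +13.2 kcal/mol after the change, 1.4 kcal/mol apart. From 491 reactions of this class 566 pairs were formed and counted: by size, reaction energies shift by 5.3 kcal/mol in the median and differences change by 0.6 kcal/mol; eight in ten differences change by no more than 1.2 kcal/mol; a lower member can be named at B3LYP-D3(BJ)/def2-SVP in 448 pairs: at B3LYP-D3(BJ)/def2-TZVP the same member is lower in 390, the other in 3, and the call is too close in 55; the pairs counted for the class include this pair. If a further pair from the class is to be judged, take the difference at B3LYP-D3(BJ)/def2-TZVP to be its value at B3LYP-D3(BJ)/def2-SVP: within 1.2 kcal/mol of that value eight times out of ten; in 390 of the 448 ranked pairs the lower member stays the same; for a single reaction energy the median shift is 5.3 kcal/mol: at least twice a difference's 0.6 kcal/mol; the 1.2 kcal/mol reflects how the differences scatter, not how accurate either level is. In this pair the difference changes by 1.4 kcal/mol, outside the rule's 1.2 kcal/mol; the methyl member stays the lower member, at B3LYP-D3(BJ)/def2-SVP and at B3LYP-D3(BJ)/def2-TZVP.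

How often such an estimate holds was counted on some computed cases of the class; for further cases it may hold less often.

With the geometries unchanged, a better level, ωB97M-V/def2-TZVP, gives reaction energies of -66.1 kcal/mol for the methyl member and -54.0 kcal/mol for the acetyl member.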